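Which bonds, by their atom labels, have to be made and broken in `C[C@@:1](O)([N:8](O)O)[CH2:4][OH:5]>>C[C:1](O)([OH:5])[CH2:4][N:8](O)O`? The class of this step gathers steps that start from one molecule, drawn from two public data sets and recomputed alike, in each of which, as here, a carbon-nitrogen bond forms, a carbon-oxygen bond forms, a carbon-nitrogen bond breaks and a carbon-oxygen bond breaks. Of a structure only the changing bonds, and which of them have an atom in common, decide on membership; 10 non-hydrogen atoms is the largest member's size.

What is the molecule you start from? It is a small open chain with no ring as drawn, and you have eight non-hydrogen atoms to keep track of. Does anything else join in? No: one molecule goes to one molecule, and neither side carries a formal charge. C1 is a stereocentre with four different groups on it: a methyl group, a hydroxyl group, the nitrogen N8 and the methylene carbon C4. N8 bears two hydroxyl groups of its own, and C4 bears the hydroxyl oxygen O5. Which atoms trade partners? C1-N8 breaks and C4-O5 breaks, while C4-N8 forms and C1-O5 forms, all in the same step. At the saddle point C1, O5, C4 and N8 stand in a ring of four atoms. What is new in the product? C1 now bears two hydroxyl groups beside its methyl group and is no stereocentre, and C4 is now a methylene carbon bonded to N8.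

Electronic energies in the gas phase, barriers from the minimum at the reactant end of the path; both levels on geometries from B3LYP-D3(BJ)/def2-SVP. From M06-2X/def2-TZVP to ωB97M-V/def2-TZVP this step's barrier goes from 85.4 kcal/mol to 81.4 kcal/mol: by -4.0 kcal/mol. In its class, 107 steps computed alike, the same change comes to -2.1 kcal/mol in the median and to between -3.6 kcal/mol and -0.8 kcal/mol in eight of ten: this step lies under the lower end of that span. For a next step of this class computed alike, add the class's median to its barrier at M06-2X/def2-TZVP and allow 1.5 kcal/mol either way for the barrier at ωB97M-V/def2-TZVP: eight of ten or more of the counted steps lay inside. 4.0 kcal/mol is this step's miss with nothing added, 1.9 kcal/mol its miss with the median added (85.4 kcal/mol gives 83.3 kcal/mol, against 81.4 kcal/mol at ωB97M-V/def2-TZVP); the second is outside the allowance. This step is itself among the 107 steps counted.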